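`COc1ccc(/[C:5](C)=[S+:6]/[O-:4])cc1.FC(F)(F)[C:9]#[CH:3]`

On C5 of `COc1ccc(/[C:5](C)=[S+:6]/[O-:4])cc1` stand a methyl group and a para-methoxyphenyl ring, and C5 is double-bonded to S6, which carries O4. Formal charges as drawn: plus on S6, minus on O4. Across that double bond, O4 is drawn trans to the aryl ring, which puts the methyl group on the same side as O4. The partner is `FC(F)(F)[C:9]#[CH:3]`, a terminal triple bond with two different ends: C9 bears the trifluoromethyl group and C3 bears one hydrogen.

So the reacting ends are C5 and O4, the two outer atoms of the chain C5, S6, O4, and C9 and C3 on the triple bond. Note the pairing, easy to get backwards when redrawing. Two bonds form in this step: C5-C9 closes between the carbon with the methyl and aryl groups and the carbon with the trifluoromethyl group, and O4-C3 closes between the oxygen and the hydrogen-bearing carbon. C5-S6 drops to a single bond, and C9-C3 drops to a double bond.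

The product is `COc1ccc([C@:5]2(C)[S:6][O:4][CH:3]=[C:9]2C(F)(F)F)cc1`, a five-membered ring that runs C5, S6, O4, C3, C9 and back to C5, with no formal charges left. Where everything lands: C5 is a ring carbon with four different neighbours (methyl, the aryl ring, S6 and C9), drawn as a single stereocentre. The methoxy group stays para on the aryl ring, untouched. C9 keeps the trifluoromethyl group, C3 keeps its hydrogen, and the ring double bond joins these two, with C9 next to C5 and C3 next to O4.

This reaction's class has a card, which rests on 33 reactions of our own computing; each is, as drawn, a 1,3-dipolar cycloaddition of a sulfine (a thiocarbonyl oxide) to an alkyne, and has a path that joins its two ends; all of them are computed here along the path that bonds the substituted carbon of the alkyne to the carbon end of the dipole, and vary in the group trans to the oxygen on the thiocarbonyl S-oxide's methyl-bearing carbon and in the group on the triple bond. The level is ωB97M-V/def2-TZVP//B3LYP-D3(BJ)/def2-SVP in the gas phase, the energies are electronic, and a barrier counts from the separated molecules. The card's barriers have a median of 19.5 kcal/mol; eight of ten lie between 17.0 kcal/mol and 23.7 kcal/mol. The card's test on itself: each member is left out in turn and given the median of the others; the mean absolute error is 1.9 kcal/mol, and 64% of the estimates lie within two kcal/mol. Left out in its turn, this reaction is given 19.5 kcal/mol. The calculation gives a barrier of 16.2 kcal/mol. That lies under the lower end of the span of the card's middle eight tenths. At 3.3 kcal/mol too high, the estimate's miss is larger than the card's mean error of 1.9 kcal/mol. At the saddle point, C5-C9 measures 2.32 Å to 2.54 Å in eight of ten of the card's reactions, 2.41 Å by the card's estimate and 2.42 Å in the calculation; O4-C3 measures 1.90 Å to 2.04 Å in eight of ten of the card's reactions, 1.98 Å by the card's estimate and 1.97 Å in the calculation. By how far its bonds have changed, this is an early transition state.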